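In the reaction as drawn, `CC(=O)[C:9](C)=[N+:2]=[N-:3].CC[CH:8]=[S:1]>>CC[C@H:8]1[N:3]=[N:2][C@@:9](C)(C(C)=O)[S:1]1`, C9 of the diazo compound carries a methyl group and an acetyl group, while C8 of the thiocarbonyl partner carries an ethyl group and one hydrogen. The step drawn here, read from left to right, is a 1,3-dipolar cycloaddition of a diazo compound to a thiocarbonyl group. On the left stand two separate molecules. One is a diazo ketone, `CC(=O)[C:9](C)=[N+:2]=[N-:3]`, with a chain of C9, N2 and N3: N2 bears a formal plus charge and the terminal N3 a formal minus charge. The other is the thioaldehyde `CC[CH:8]=[S:1]`, in which C8 is double-bonded to S1. On the right stands one molecule, `CC[C@H:8]1[N:3]=[N:2][C@@:9](C)(C(C)=O)[S:1]1`, a ring of five atoms that runs S1, C8, N3, N2, C9 and back to S1. Two bonds are new: C9-S1 joins the diazo carbon to sulfur, and N3-C8 joins the terminal nitrogen to the thiocarbonyl carbon. C9-N2 drops to a single bond, and S1-C8 drops to a single bond. The formal charges on N2 and N3 are gone. The methyl and acetyl groups now share C9 with S1 and N2, and the ethyl group shares C8 with its hydrogen, S1 and N3. C8 and C9 are both drawn as stereocentres in the product. Each reaction energy is taken between the separate, relaxed molecules of the two sides; the comparison is of electronic energies in the gas phase; the two levels differ in how the energy is computed, not in the structures: the geometries are those of B3LYP-D3(BJ)/def2-SVP. From M06-2X/def2-TZVP to ωB97M-V/def2-TZVP this step's reaction energy goes from -27.8 kcal/mol to -31.6 kcal/mol; the shift is -3.8 kcal/mol. Among the 75 steps counted for this class, the median shift is -3.3 kcal/mol and eight of ten fall between -4.0 kcal/mol and -2.6 kcal/mol; not among those counted, this step lies inside that span. With a further step of this class in hand, the class's rule gives that step's reaction energy at ωB97M-V/def2-TZVP as the one at M06-2X/def2-TZVP less 3.3 kcal/mol, usually to within 0.7 kcal/mol (how far that span reaches from its median); what the margin covers is the shift's spread among the counted steps, not the error of either level. On this step: -27.8 kcal/mol less 3.3 kcal/mol gives -31.1 kcal/mol, against -31.6 kcal/mol at ωB97M-V/def2-TZVP, a gap of 0.5 kcal/mol, inside the margin; the rule aside, 3.8 kcal/mol separates the value at M06-2X/def2-TZVP from the value at ωB97M-V/def2-TZVP.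

How often such an estimate holds was counted on some computed cases of the class; for further cases it may hold less often.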